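Start with what the forecaster could see, class. It had the structures, the bonds that change, the level, the medium and the question. It had no number from the calculation, so every figure it named was a blind one. Here is the step as drawn: `C/[CH:5]=[CH:3]\[CH2:6][O:2]/[CH:4]=[CH:8]/c1ccc(O)cc1>>C[C@H:5]([CH:3]=[CH2:6])[C@@H:8](c1ccc(O)cc1)[CH:4]=[O:2]`. The step drawn here, read from left to right, is a Claisen-type [3,3]-sigmatropic rearrangement of an allyl vinyl or allyl aryl ether, sulfide or amine.

What can you read off the drawing? C8 carries the para-hydroxyphenyl group and C5 carries the methyl group. C8-C5 forms and O2-C6 breaks. C4-O2 and C6-C3 each rise to a double bond. C8-C4 and C3-C5 each drop to a single bond. O2 ends up as the oxygen of an aldehyde.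

So what would you reason from that alone? The forecaster expected the aryl group to spread the partial radical or cationic character at C8. It reasoned that this should speed the step relative to the unsubstituted ether. The methyl group on C5 was thought to give back part of that gain. The forecaster concluded that the barrier should end up somewhat below that of the parent system. The same aryl group should let the forming bond stay fairly long at the transition state. The forecaster expected the polarised carbon-oxygen bond to stretch as well. It judged both bonds to stand roughly midway between their reactant and product values. The forecaster concluded that the transition state should be central.

Now open the calculation. How do you know you are at a saddle point? The optimised structure has a single imaginary frequency of 347i cm-1. The path has a single stage.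

Take the bond that forms. The finished bond comes out with a C8-C5 distance of 1.57 Å at the product end of the path. Stepping back along the path, you meet a C8-C5 distance of 2.48 Å at the transition state. The forecast of 2.25 Å for C8-C5 came out 0.23 Å too short.

Then the bond that breaks. The ether starts with an O2-C6 distance of 1.43 Å at the reactant end of the path. The saddle point shows an O2-C6 distance of 2.02 Å at the transition state, and the forecast of 1.95 Å for O2-C6 came out 0.07 Å too short, which counts as a hit.

How far has each bond come? You need the yardstick here: the charges are IAO charges and the bond orders are of Wiberg's kind, in the IAO basis, at B3LYP-D3(BJ)/def2-SVP. The two bonds that form and break stand at a bond order of 0.24 for C8-C5 at the transition state and a bond order of 0.36 for O2-C6. The two bonds on their way to double bonds carry a bond order of 1.45 for C4-O2 and a bond order of 1.43 for C6-C3. The two on their way to single bonds carry a bond order of 1.42 for C8-C4 and a bond order of 1.50 for C3-C5.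

What about the ends of the breaking bond? On the oxygen, the calculation pairs a charge of -0.32 e on O2 at the reactant end of the path with a charge of -0.42 e on O2 at the transition state. On the carbon, the pair is a charge of -0.04 e on C6 at the reactant end of the path and a charge of -0.14 e on C6 at the transition state.

Put the bond orders on a scale from start to finish. C8-C5 has made 26% of its change in bond order, and O2-C6 has made 62% of its change in bond order. The forecaster had put both bonds roughly midway, but C8-C5 has come less far than that. O2-C6 is further along than C8-C5 at the transition state. Now watch the motion across the saddle: C8-C5 makes up 35% of the stretching of the two forming and breaking bonds in the imaginary mode, and O2-C6 makes up 65% of the stretching of the two forming and breaking bonds in the imaginary mode. The two forming and breaking bonds have made 44% of their change in bond order on average at the transition state, and the blind forecast that the transition state would be central holds: the transition state is central.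

That leaves the energy. Unless something else is named, barriers are counted from the minimum at the reactant end of the path and given in electronic energy, in the gas phase, at ωB97X-D/def2-TZVP//B3LYP-D3(BJ)/def2-SVP. Where does the step finish? The calculation arrives at a reaction energy of -12.8 kcal/mol in electronic energy between the minima at the two ends of the path at ωB97X-D/def2-TZVP//B3LYP-D3(BJ)/def2-SVP in the gas phase.

What does a continuum medium do to the climb? Going from the gas phase to a conductor-like polarizable continuum model of acetonitrile at B3LYP-D3(BJ)/def2-SVP, in electronic energy, lowers the barrier, counted from the reactant at its lowest located minimum, by 1.1 kcal/mol. Going from the gas phase to the SMD (solvation model based on density) continuum model of toluene at B3LYP-D3(BJ)/def2-SVP, in electronic energy, moves the barrier, counted from the reactant at its lowest located minimum, by 0.2 kcal/mol: the two values count as about the same.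

And how high is the climb in the gas phase? On the geometries optimised at B3LYP-D3(BJ)/def2-SVP, the saddle point's and those of the minima on both sides, the barrier in electronic energy above the minimum at the reactant end of the path in the gas phase comes to 23.5 kcal/mol at B3LYP-D3(BJ)/def2-SVP, 30.7 kcal/mol at M06-2X/6-31G(d), 30.6 kcal/mol at M06-2X/def2-TZVP, 25.8 kcal/mol at PBE0-D3(BJ)/def2-TZVP and 29.7 kcal/mol at ωB97X-D/def2-TZVP. The blind forecast of 27.5 kcal/mol for the barrier in electronic energy above the minimum at the reactant end of the path at ωB97X-D/def2-TZVP//B3LYP-D3(BJ)/def2-SVP in the gas phase came out 2.2 kcal/mol too low.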